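Student: Looking only at the drawn structures, how high a barrier and what kind of transition state should I picture for this loss of dihydrogen, and how far off would such a picture be?

Tutor: Let me start with what a forecaster thought on seeing the structures, before any number was available. The reaction is `O=C1C[CH:4](O)[CH2:8]1>>[H][H].O=C1C[C:4](O)=[CH:8]1`. The reactant `O=C1C[CH:4](O)[CH2:8]1` is a four-membered carbon ring with a carbonyl group and a hydroxyl group. C4 bears the hydroxyl group and H4. C8 sits next to the carbonyl carbon and bears H8. As drawn, C4-H4 breaks, C8-H8 breaks, H4-H8 forms, and C4-C8 rises to a double bond. The reacting atoms make a ring of four.

The forecaster reasoned that a four-centre elimination of this kind would have no easy route, since the orbital phases of the breaking and forming bonds should be poorly suited to each other. It therefore expected a very high barrier. The forecaster thought that the substituents would soften this. In the forecaster's view the oxygen lone pair on the hydroxyl group should steady C4 as its hydrogen leaves, and the new double bond should end up conjugated with both the hydroxyl group and the carbonyl group. The forecaster argued that H8 should be somewhat acidic next to the carbonyl group, so that the polarities of the two breaking bonds would complement each other. The forecaster judged that a double bond in the small ring would push the other way, but that the conjugation should count for more. So the expected barrier was set somewhat below that of a plain alkane losing dihydrogen.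

On the look of the transition state, the forecaster reasoned that the new bonds would not repay the two lost bonds to hydrogen. It thought that the saddle point should therefore look like the products. The forecaster pictured C4-H4 as clearly stretched, and it expected the two hydrogens to stand only slightly further apart than in free dihydrogen.

Now to the calculation, geometry to begin with. At the reactant end it gives C4-H4 measuring 1.10 Å at the reactant end of the path and C8-H8 measuring 1.10 Å. The saddle point shows 1.02 Å for H4-H8 and 1.41 Å for C4-H4 and 1.61 Å for C8-H8 at the transition state. A word on definitions is needed here: charges are IAO charges and bond orders are Wiberg bond orders in the IAO basis, at B3LYP-D3(BJ)/def2-SVP. For the two bonds to hydrogen, the bond order of C8-H8 at the transition state, 0.16, is smaller than that of C4-H4, 0.40. Counted as progress, C8-H8 has made 83% of its change in bond order at the transition state, and C4-H4 has made 57% of its change in bond order. For the new bond, H4-H8 has made 25% of its change in bond order. Over all of them, the three forming and breaking bonds have made 55% of their change in bond order on average. The charges at the saddle point are 0.28 e on H8 and -0.44 e on C8.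

For the energies, a convention: energies are given in electronic energy at ωB97M-V/def2-TZVP//B3LYP-D3(BJ)/def2-SVP in the gas phase, unless something else is named, and a barrier is counted from the minimum at the reactant end of the path. The calculation gives a 95.1 kcal/mol barrier in electronic energy above the minimum at the reactant end of the path at ωB97M-V/def2-TZVP//B3LYP-D3(BJ)/def2-SVP in the gas phase.

That leaves the verdicts, item by item. On the barrier: the blind forecast of 104.0 kcal/mol for the barrier in electronic energy above the minimum at the reactant end of the path at ωB97M-V/def2-TZVP//B3LYP-D3(BJ)/def2-SVP in the gas phase came out 8.9 kcal/mol too high. On the distance between the two hydrogens: the blind forecast of 1.02 Å for H4-H8 at the transition state came out exactly right, which counts as a hit. On the bond from C4 to its hydrogen: the forecast of 1.50 Å for C4-H4 came out 0.09 Å too long, which counts as a hit. On the position of the transition state: the blind forecast that the transition state would be late does not hold: this is a central transition state.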